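`CC[C@H:1]([CH2:8]c1ccco1)[O:2][C:6](SC)=[S:9]`

H8-S9 forms, while H8-C8 and C1-O2 break, in this step: `CC[C@H:1]([CH2:8]c1ccco1)[O:2][C:6](SC)=[S:9]>>CC/[CH:1]=[CH:8]/c1ccco1.CS[C:6](=[O:2])[SH:9]`. As drawn, from left to right, this step is a Chugaev elimination. The reactant is one molecule. Its C1 carries an ethyl group, a hydrogen and O2, with the configuration at C1 drawn as defined. O2 links C1 to C6, and C6 carries a methylthio group and a double bond to S9. Beside C1 stands C8, a methylene carbon that bears H8, a second hydrogen and a furan ring, joined through the ring carbon next to the ring oxygen. H8 passes from C8 to S9: H8-S9 is the new bond and H8-C8 is lost. C1-O2 breaks as well. C8-C1 rises to a double bond, and the first product is an alkene, with the ethyl group on C1 and the furan ring on C8 drawn trans across that bond. The second product is a small molecule built on C6, which bears the methylthio group, O2 and S9, with the former H8 on S9. O2-C6 rises to a double bond, and C6-S9 drops to a single bond. At the transition state the reacting atoms form a ring of six atoms. A reaction energy is the difference between the separate, relaxed molecules of the two sides; both levels are run on one set of geometries, from B3LYP-D3(BJ)/def2-SVP; the comparison is of electronic energies in the gas phase. This step's reaction energy is 13.2 kcal/mol at B3LYP-D3(BJ)/def2-SVP and 7.3 kcal/mol at B3LYP-D3(BJ)/def2-TZVP: a shift of -5.9 kcal/mol. Among the 148 steps counted for this class, the shift has its median at -5.9 kcal/mol; -7.3 kcal/mol to -5.0 kcal/mol holds eight of ten; this step, one of those counted, lies inside that span. With a further step of this class in hand, the estimate of the reaction energy at B3LYP-D3(BJ)/def2-TZVP is the value at B3LYP-D3(BJ)/def2-SVP less 5.9 kcal/mol, give or take 1.4 kcal/mol (how far the span above reaches from its median); the margin tells how well the one level can stand in for the other in this class, not how accurate either is. Worked on this step, 13.2 kcal/mol less 5.9 kcal/mol makes 7.3 kcal/mol: the value at B3LYP-D3(BJ)/def2-TZVP, to the tenth.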